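`CCC[n:5]1[n:8][c:1](-c2ccccc2)[o:9][c:6]1=O`

How far along its path does the saddle point of this step lie, and where does that place the step among the others of its class?

A propyl group sits on N5 and a phenyl group sits on C1. N8 and O9 bear no group: N8 is bonded only to N5 and C1, and O9 only to C1 and C6. C6 carries a carbonyl oxygen and is bonded to O9 and N5. The propyl group therefore stands next to C6 and N8, and the phenyl group stands next to N8 and O9. The reaction as drawn is `CCC[n:5]1[n:8][c:1](-c2ccccc2)[o:9][c:6]1=O>>CCC[N-:5][N+:8]#[C:1]c1ccccc1.O=[C:6]=[O:9]`. The step drawn here, read from left to right, is a loss of carbon dioxide from a 1,3,4-oxadiazol-2(3H)-one to a nitrile imine.

The reactant is one molecule with a single heterocycle and a phenyl substituent, and that heterocycle has five atoms. Reading round it from the nitrogen with the propyl group gives N5, N8, C1, O9, C6 and back to N5. The reactant as drawn has no formal charges.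

Two bonds of this ring break: C1-O9 and N5-C6. Cutting these two divides the ring into a fragment of two ring atoms, C6 and O9, and a fragment of three ring atoms, C1, N8 and N5. The products are therefore two separate molecules, and no pair of atoms that stands apart in the reactant is joined in them.

The fragment of two ring atoms keeps the carbonyl oxygen on C6 and becomes carbon dioxide. C6-O9 rises to a double bond, so C6 ends with two double bonds to oxygen.

The fragment of three ring atoms becomes an open chain. The phenyl group stays on C1 and the propyl group stays on N5, and N5 and N8 stay bonded to each other. The product is drawn with a triple bond between C1 and N8, a positive formal charge on N8 and a negative formal charge on N5. The chain thus runs from the phenyl group through C1, N8 and N5 to the propyl group.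

Counted from the minimum at the reactant end of the path, the energies are electronic, at B3LYP-D3(BJ)/def2-SVP in the gas phase; how far a bond has come is measured by the share made of its change in Wiberg bond order from end to end of the path. The step has a barrier of 54.0 kcal/mol and a reaction energy of +42.5 kcal/mol. The saddle point has C1-O9 at 2.48 Å (bond order 0.11) and N5-C6 at 1.66 Å (bond order 0.63). On the mean the two breaking bonds have come 68% of their way at the saddle point; the 44 steps of its class computed alike show a median of 70%, eight of ten between 68% and 70%: this step lies at the lower edge of that span, within a point of its end. Of these steps the half with a reaction energy of +37.1 kcal/mol or under has its saddle points at a median of 70%, the other half at 70%: within a point of each other: in this class the two halves do not part; this step is of the more uphill half. Three classes, computed alike and ordered by their median reaction energies, each with that median and, behind it, the median of how far the bonds have come at its saddle points: a 1,3-dipolar cycloaddition of a nitrile ylide to an alkyne, 47 steps: -91.4 kcal/mol, 16%; a 4 pi electrocyclic ring closure of a pentadienyl cation, 55 steps: -19.9 kcal/mol, 29%; this step's class, 44 steps: +37.1 kcal/mol, 70%. In 98 of every 100 steps of this step's class the bond that stands in C1-O9's place is further along at the saddle point than the one in N5-C6's, in 0 the other way round; in 2 the two are level or no call can be made; in this step C1-O9 is the further along. On a next step of this step's class allow for 2 points to either side of the class's median: eight of ten or more of its steps lie within that.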